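A: Begin with what the forecaster could see: the two drawn structures, the list of bonds that change, and the question asked. No length, no energy and no bond order was available to it.

B: Then give me the structures.

A: The reactant is `C[C@H:6](N)[C@@H:9](N)[C:2](=O)[C:5](=O)O` and the product is `C[CH:6](N)[C:2](=O)[CH:9](N)[C:5](=O)O`. C9 carries an amino group and C2 is the ketone carbon. C6 is the carbon with the methyl and the other amino group, and C5 is the carboxyl carbon.

B: Which bonds are involved?

A: C9-C6 breaks and C5-C2 breaks. C9-C5 forms and C6-C2 forms. The link between C9 and C2 is drawn in both structures, so two groups swap ends across it. The reacting atoms form a ring of four atoms at the saddle point.

B: How did the forecaster get from there to a barrier?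

A: The forecaster reasoned that a four-centre exchange of two carbon groups would lack good orbital overlap. It thought that both migrating carbons would pass through cramped, under-bonded arrangements. No group, in the forecaster's view, would give strong help, and the carboxyl carbon was expected to migrate poorly. A very high barrier was therefore expected.

B: And the place of the saddle point on the path?

A: The forecaster assumed that the two migrating groups would be alike in type and that all four bonds would change to roughly the same extent. It expected a symmetric saddle point for that reason.

B: What of the breaking bonds?

A: Both should be stretched to the same general degree, the forecaster thought. It expected the amino-bearing C9 to let go of its substituent more readily, so the bond from C9 to C6 should be the more stretched of the two.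

B: Now the geometry. Where does C9-C6 start?

A: The optimised reactant has a C9-C6 distance of 1.57 Å at the reactant end of the path. At the saddle point the same pair shows a C9-C6 distance of 2.60 Å at the transition state. The forecast of 2.15 Å for C9-C6 was 0.45 Å too short.

B: And the bond to the carboxyl carbon?

A: That one begins with a C5-C2 distance of 1.54 Å at the reactant end of the path, and the saddle point has a C5-C2 distance of 1.73 Å at the transition state. On this length, the forecast of 2.10 Å for C5-C2 was 0.37 Å too long.

B: What about the two new contacts?

A: In the computed structure, C6-C2 at the transition state, 1.61 Å, is shorter than C9-C5, 2.25 Å.

B: Lengths are one measure. How far have the bonds changed?

A: A convention is needed: bond orders are Wiberg bond orders in the IAO basis and charges are IAO charges. For the breaking pair, C9-C6 has covered 98% of the way to its product bond order at the transition state, while C5-C2 has covered 33% of the way to its product bond order. For the forming pair, C6-C2 has covered 89% of the way to its product bond order, and C9-C5 has covered 16% of the way to its product bond order. The four bonds have thus changed less evenly, and the saddle point is less symmetric, than the forecaster expected.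

B: Is there a single figure for the four?

A: Yes: the four forming and breaking bonds have made 59% of their change in bond order on average. Regarding the place on the path, the blind forecast that the transition state would be central holds: the saddle point is central.

B: Then the energies. Under which convention?

A: Here what follows is electronic energy at B3LYP-D3(BJ)/def2-SVP in the gas phase wherever nothing else is named, with each barrier counted from the minimum at the reactant end of the path. The two ends are linked by a -6.5 kcal/mol reaction energy in electronic energy between the minima at the two ends of the path at B3LYP-D3(BJ)/def2-SVP in the gas phase.

B: How high is the climb with other functionals?

A: Single points on the same geometry yield a 48.6 kcal/mol barrier in electronic energy above the minimum at the reactant end of the path at M06-2X/def2-TZVP//B3LYP-D3(BJ)/def2-SVP in the gas phase, and a second check yields a 49.5 kcal/mol barrier in electronic energy above the minimum at the reactant end of the path at ωB97M-V/def2-TZVP//B3LYP-D3(BJ)/def2-SVP in the gas phase.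

B: And where the geometry itself was optimised?

A: There the calculation finds a 49.2 kcal/mol barrier in electronic energy above the minimum at the reactant end of the path at B3LYP-D3(BJ)/def2-SVP in the gas phase. The blind forecast of 65.0 kcal/mol for the barrier in electronic energy above the minimum at the reactant end of the path at B3LYP-D3(BJ)/def2-SVP in the gas phase was 15.8 kcal/mol too high.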